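`COC(=O)[C:1](=[CH2:7])[CH2:9][S@@+:2](C)[CH-:6]C(=O)OC`

The reactant has a positively charged sulfur, S2, that carries a methyl group and two further carbons. One is the negatively charged C6, which bears an ester group. The other is the methylene carbon C9, joined to C1, and C1 bears a second ester group and a double bond to the methylene end C7. The reaction as drawn is `COC(=O)[C:1](=[CH2:7])[CH2:9][S@@+:2](C)[CH-:6]C(=O)OC>>COC(=O)[C:1]([CH2:7][C@H:6](C(=O)OC)[S:2]C)=[CH2:9]`. As drawn, from left to right, this step is a [2,3]-sigmatropic rearrangement of an allylic sulfonium or ammonium ylide. C7-C6 is the new bond, C9-S2 breaks, C7-C1 drops to a single bond and C1-C9 rises to a double bond.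

The ester on C6 should stabilise the carbanion and make C6 a weaker nucleophile, and that should raise the barrier. The ester on C1 should make C7 a good acceptor for the incoming carbon, and that should compensate for the effect at C6. The forecaster reasoned that the charged sulfur would readily give up its bond to C9. The forecaster reasoned that a strong carbon-carbon bond would replace a weak carbon-sulfur bond next to positive sulfur, and that a conjugated ester unit would remain. It reasoned that neutralising the separated charges would favour the product in the gas phase, so the step should run downhill.

The setting, unless another is named: electronic energy, ωB97M-V/def2-TZVP//B3LYP-D3(BJ)/def2-SVP, the gas phase, with a barrier measured from the reactant at its lowest located minimum. The calculation places the saddle point at a 15.5 kcal/mol barrier at ωB97M-V/def2-TZVP//B3LYP-D3(BJ)/def2-SVP in the gas phase, in electronic energy, above the reactant at its lowest located minimum. The blind forecast of 16.0 kcal/mol for the barrier in electronic energy above the reactant at its lowest located minimum at ωB97M-V/def2-TZVP//B3LYP-D3(BJ)/def2-SVP in the gas phase came out 0.5 kcal/mol too high, which counts as a hit. The count can also start at the path's own end, which gives a 15.5 kcal/mol barrier at ωB97M-V/def2-TZVP//B3LYP-D3(BJ)/def2-SVP in the gas phase, in electronic energy, above the minimum at the reactant end of the path.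

What remains to vary is the level of theory. Keeping the structures of the saddle point and of the minima on both sides as B3LYP-D3(BJ)/def2-SVP gave them, the barrier in electronic energy above the reactant at its lowest located minimum in the gas phase is 7.8 kcal/mol at B3LYP-D3(BJ)/def2-SVP, 12.0 kcal/mol at PBE0-D3(BJ)/def2-TZVP, 12.8 kcal/mol at ωB97X-D/def2-SVP, 15.5 kcal/mol at ωB97X-D/def2-TZVP and 15.5 kcal/mol at ωB97M-V/def2-TZVP. Each of the other levels can then be set against the level that supplied the structures. With B3LYP-D3(BJ)/def2-SVP as the reference, PBE0-D3(BJ)/def2-TZVP//B3LYP-D3(BJ)/def2-SVP gives a barrier, counted from the reactant at its lowest located minimum, that is 4.2 kcal/mol higher, in electronic energy in the gas phase. A second comparison runs the same way: with B3LYP-D3(BJ)/def2-SVP as the reference, ωB97X-D/def2-SVP//B3LYP-D3(BJ)/def2-SVP gives a barrier, counted from the reactant at its lowest located minimum, that is 5.0 kcal/mol higher, in electronic energy in the gas phase. A third closes the series: with B3LYP-D3(BJ)/def2-SVP as the reference, ωB97X-D/def2-TZVP//B3LYP-D3(BJ)/def2-SVP gives a barrier, counted from the reactant at its lowest located minimum, that is 7.7 kcal/mol higher, in electronic energy in the gas phase.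

What remains is where the step leads. The step has a -34.1 kcal/mol reaction energy at ωB97M-V/def2-TZVP//B3LYP-D3(BJ)/def2-SVP in the gas phase, in electronic energy, between the reactant and the product, each at its lowest located minimum. The path shows a -33.2 kcal/mol reaction energy at ωB97M-V/def2-TZVP//B3LYP-D3(BJ)/def2-SVP in the gas phase, in electronic energy, between the minima at the two ends of the path. The optimised structures give a -35.9 kcal/mol reaction energy at B3LYP-D3(BJ)/def2-SVP in the gas phase, in electronic energy, between the minima at the two ends of the path. The blind forecast of -40.0 kcal/mol for the reaction energy in electronic energy between the reactant and the product, each at its lowest located minimum at ωB97M-V/def2-TZVP//B3LYP-D3(BJ)/def2-SVP in the gas phase came out 5.9 kcal/mol too low.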